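`C=[C:6]=[CH:1][N:3]=[CH2:4]`

Both members share one skeleton, an allene joined through C1 to an imine nitrogen, N3, that carries the methylene carbon C4. In the parent, `C=[C:6]=[CH:1][N:3]=[CH2:4]`, C1 bears hydrogen; in the second member, `[H]/N=C(/C)[C:1](=[C:6]=C)[N:3]=[CH2:4]`, C1 bears a 1-iminoethyl group. The step is written `C=[C:6]=[CH:1][N:3]=[CH2:4]>>C=[C:6]1[CH:1]=[N:3][CH2:4]1` for the parent. C4-C6 forms, and a four-membered ring results with a methylene group outside it at C6. The varied position, C1, sits between C6 and N3. It is bonded to one atom of the new bond, and it takes no part in that bond itself.

From the structures, the forecaster expected an indirect influence of the group at such a position. The forecaster reasoned that the 1-iminoethyl group conjugates with the unsaturated system of the open reactant. It reasoned that the twisting of the termini on the way to the ring would partly interrupt this conjugation, so that the group should stabilise the reactant somewhat more than the transition state. The forecaster also thought that the group would stand in the way of the closing ring and the neighbouring methylene group. Both effects, it reasoned, should point the same way, and the hydrogen member was expected to close with the lower barrier.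

A convention for the energies comes in here: unless something else is named, an energy here is an electronic energy at ωB97M-V/def2-TZVP on geometries from B3LYP-D3(BJ)/def2-SVP in the gas phase, and a barrier is counted from the minimum at the reactant end of the path. On the order of the two barriers, the blind forecast that the hydrogen member would have the lower barrier does not hold: the barrier in electronic energy above the minimum at the reactant end of the path at ωB97M-V/def2-TZVP//B3LYP-D3(BJ)/def2-SVP in the gas phase for the hydrogen member, 32.3 kcal/mol, is higher than that for the 1-iminoethyl member, 30.4 kcal/mol. As for the size of the difference, the blind forecast of 1.5 kcal/mol for the gap by which the hydrogen member would lie below the other, both barriers taken in electronic energy above the minimum at the reactant end of the path at ωB97M-V/def2-TZVP//B3LYP-D3(BJ)/def2-SVP in the gas phase, came out 3.4 kcal/mol too large. Going from one member to the other, the barrier in electronic energy above the minimum at the reactant end of the path at ωB97M-V/def2-TZVP//B3LYP-D3(BJ)/def2-SVP in the gas phase of the 1-iminoethyl member lies 1.9 kcal/mol below that of the hydrogen member.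

The transition states come next, and the bond to ask about is the one that closes the ring. In the optimised structures, C4-C6 at the transition state of the hydrogen member, 2.11 Å, and that bond at the transition state of the 1-iminoethyl member, 2.11 Å, are about the same. On the position along the path, the transition state is central in both members. At the end of the step, the reaction energy in electronic energy between the minima at the two ends of the path at ωB97M-V/def2-TZVP//B3LYP-D3(BJ)/def2-SVP in the gas phase for the hydrogen member, -9.1 kcal/mol, is higher than that for the 1-iminoethyl member, -10.8 kcal/mol. A second look at the two barriers closes the case. There the calculation finds a barrier for the hydrogen member of 32.5 kcal/mol in electronic energy above the minimum at the reactant end of the path at B3LYP-D3(BJ)/def2-SVP in the gas phase. Its counterpart is a barrier for the 1-iminoethyl member of 30.5 kcal/mol in electronic energy above the minimum at the reactant end of the path at B3LYP-D3(BJ)/def2-SVP in the gas phase.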